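`C[C@H:5]1[CH:3]=[C:6](C(F)F)[CH2:4][S:9]1(=O)=O`

Start with what hangs on the ring. The ring has five atoms: S9, which carries its two oxygens, then C5, C3, C6 and C4. C5 is bonded to S9 and bears a methyl group and one hydrogen. C4 is the other carbon on S9, a plain methylene with nothing else attached. C3 and C6 share the ring double bond, and the difluoromethyl group sits on C6, the carbon next to C4. Of the two carbons bonded to sulfur, only C5 bears a substituent.

Here is the step as drawn: `C[C@H:5]1[CH:3]=[C:6](C(F)F)[CH2:4][S:9]1(=O)=O>>C/[CH:5]=[CH:3]/[C:6](C(F)F)=[CH2:4].O=[S:9]=O`.

The step drawn here, read from left to right, is a cheletropic loss of sulfur dioxide from a 3-sulfolene to a diene.

Reading the two sides, C5-S9 and C4-S9 break, so sulfur leaves with its two oxygens and the ring is gone. C5-C3 rises to a double bond and C6-C4 rises to a double bond, while C3-C6 drops to a single bond.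

From the drawing alone, what would a forecaster make of this? The forecaster pictured a single transition state for the loss of sulfur dioxide and expected a path in one stage. The forecaster reasoned that the two bonds to sulfur would differ. The forecaster argued that the methyl-bearing C5 would have the weaker bond to sulfur. Partial radical or carbanionic character, the forecaster held, should also be better carried at C5 than at the unsubstituted C4; that is right for a radical but mistaken for a carbanion, which a methyl group makes less stable. The forecaster thought the difluoromethyl group on C6 would act on the diene only through conjugation (a mistake, as this saturated group acts mainly by induction) and would leave the preference for C5 in place. The forecaster concluded that C5-S9 would lengthen ahead of C4-S9 in a concerted step. The forecaster assumed that the ring would give up sulfur dioxide only on strong heating, and it reasoned that the methyl group would ease this a little. The difluoromethyl group was thought to do next to nothing for the barrier. The forecaster judged that the two ends of the step would lie close in energy, so the transition state should sit roughly midway.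

Now to the path itself. Two things are worth watching as the reaction moves along: the pair of distances to sulfur and the energy that goes with them.

Barriers are counted from the minimum at the reactant end of the path; unless something else is named they are given in electronic energy, in the gas phase, at B3LYP-D3(BJ)/def2-SVP. Bond orders are Wiberg bond orders in the IAO basis.

Take the ring near the middle of the stretch and look at what still holds sulfur to its two carbons. In the calculation, 50% into the stretch of the path in which the bonds change, the electronic energy at B3LYP-D3(BJ)/def2-SVP in the gas phase stands at 19.0 kcal/mol above the minimum at the reactant end of the path; C5-S9 is 2.39 Å long (bond order 0.33), C4-S9 is 2.11 Å long (0.49).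

How high is the top of the path? In the computed profile, the climb comes out as a 19.2 kcal/mol barrier in electronic energy above the minimum at the reactant end of the path at B3LYP-D3(BJ)/def2-SVP in the gas phase. Beside it stands a 32.5 kcal/mol barrier in electronic energy above the minimum at the reactant end of the path at ωB97M-V/def2-TZVP//B3LYP-D3(BJ)/def2-SVP in the gas phase. On the height of the climb, the blind forecast of 34.0 kcal/mol for the barrier in electronic energy above the minimum at the reactant end of the path at B3LYP-D3(BJ)/def2-SVP in the gas phase was 14.8 kcal/mol too high.

Where on the path does the top come? The transition state comes at 55% of the stretch of the path in which the bonds change. The blind forecast that the transition state would be central holds: judged by how far the bond changes have come, the transition state is central.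

And the two bonds to sulfur, do they go at once or one by one? C5-S9 is half changed at 46% of the stretch of the path in which the bonds change, and C4-S9 is half changed at 58% of that stretch. C5-S9 is further along than C4-S9 at the transition state. As to the sequence, the blind forecast that C5-S9 would change before C4-S9 along the path has the numbers leaning its way: they put C5-S9 ahead, though not by enough on every measure for a firm call. Turning to the shape of the whole path, the forecast that the path would run in one stage holds: along the path the bonds change in one stage.

Past the top, the thing to look at is what is left of the two bonds to sulfur.

97% into the stretch of the path in which the bonds change, the electronic energy at B3LYP-D3(BJ)/def2-SVP in the gas phase stands at 8.5 kcal/mol above the minimum at the reactant end of the path; C5-S9 is 2.86 Å long (bond order 0.05), C4-S9 is 2.81 Å long (0.07). The point at 97% of that stretch is not the path's end: its energy stands 8.0 kcal/mol above the minimum at the product end of the path. The calculation gives a 0.5 kcal/mol reaction energy in electronic energy between the minima at the two ends of the path at B3LYP-D3(BJ)/def2-SVP in the gas phase. This step's reaction energy is better taken from ωB97M-V/def2-TZVP, which on the same geometries gives +13.5 kcal/mol.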